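In `C[C:7](Cl)=[C:2]=O`, C7 carries a methyl group and a chlorine atom and stands doubly bonded to C2, which bears the ketene oxygen. In `FC(F)(F)C=[C:6]=[O:5]`, C6 stands doubly bonded to O5 and to a carbon bearing the trifluoromethyl group and one hydrogen. Drawn as a whole, the step is `C[C:7](Cl)=[C:2]=O.FC(F)(F)C=[C:6]=[O:5]>>C[C@:7]1(Cl)[C:2](=O)[O:5]/[C:6]1=C/C(F)(F)F`. As drawn, from left to right, this step is a [2+2] cycloaddition of two ketenes to a 4-alkylidene beta-lactone (the diketene type). Two bonds form, C7-C6 and C2-O5. C7-C2 drops to a single bond and C6-O5 drops to a single bond. The product `C[C@]1(Cl)C(=O)O/C1=C/C(F)(F)F` has a four-membered ring with an exocyclic double bond to the carbon bearing the trifluoromethyl group.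

The forecaster reasoned that the methyl group would push electron density onto C7 and that the trifluoromethyl group would make C6 strongly electrophilic. It judged that the two partners should be matched in polarity. It reasoned that this match should pull the barrier down, and that the quaternary center forming at C7 and the twisted approach of the two ketenes should push it up. The forecaster expected a favorable trade of two cumulated double bonds for a carbon-carbon single bond, a carbon-oxygen single bond, an ester-type carbonyl and an ordinary alkene. It reasoned that the four-membered ring and the quaternary center would offset part of that gain.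

How high is the climb, then? What follows is electronic energy at ωB97M-V/def2-TZVP on geometries from B3LYP-D3(BJ)/def2-SVP in the gas phase wherever nothing else is named, with each barrier counted from the separated molecules. The calculation gives an 18.2 kcal/mol barrier in electronic energy above the separated molecules at ωB97M-V/def2-TZVP//B3LYP-D3(BJ)/def2-SVP in the gas phase. On the height of this climb, the blind forecast of 27.0 kcal/mol for the barrier in electronic energy above the separated molecules at ωB97M-V/def2-TZVP//B3LYP-D3(BJ)/def2-SVP in the gas phase was 8.8 kcal/mol too high.

Zero-point energy comes first, with a 19.0 kcal/mol barrier in electronic energy with zero-point energy above the separated molecules at ωB97M-V/def2-TZVP//B3LYP-D3(BJ)/def2-SVP in the gas phase. The enthalpy of activation is the enthalpy of the saddle point minus the enthalpy of the separated molecules. For this quantity the saddle point shows an 18.4 kcal/mol barrier in enthalpy above the separated molecules at ωB97M-V/def2-TZVP//B3LYP-D3(BJ)/def2-SVP in the gas phase. Free energy comes next, with a 32.7 kcal/mol barrier in free energy (harmonic, 1 atm) above the separated molecules at ωB97M-V/def2-TZVP//B3LYP-D3(BJ)/def2-SVP in the gas phase. Treating the low modes after Grimme yields a 33.0 kcal/mol barrier in free energy (low modes after Grimme, 1 atm) above the separated molecules at ωB97M-V/def2-TZVP//B3LYP-D3(BJ)/def2-SVP in the gas phase. Changing the standard state yields a 30.8 kcal/mol barrier in free energy (harmonic, 1 M) above the separated molecules at ωB97M-V/def2-TZVP//B3LYP-D3(BJ)/def2-SVP in the gas phase. With both choices applied, the climb is a 31.1 kcal/mol barrier in free energy (low modes after Grimme, 1 M) above the separated molecules at ωB97M-V/def2-TZVP//B3LYP-D3(BJ)/def2-SVP in the gas phase.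

The same geometries can also be carried to other levels of theory. Side by side, the barrier in electronic energy above the separated molecules in the gas phase, always with the saddle point and the minima on both sides as optimised at B3LYP-D3(BJ)/def2-SVP, comes to 15.2 kcal/mol at B3LYP-D3(BJ)/def2-SVP, 21.6 kcal/mol at B3LYP/6-31G(d), 19.1 kcal/mol at M06-2X/def2-TZVP, 19.7 kcal/mol at ωB97X-D/6-311+G(d,p) and 18.2 kcal/mol at ωB97M-V/def2-TZVP. Level by level, set against B3LYP-D3(BJ)/def2-SVP, B3LYP/6-31G(d)//B3LYP-D3(BJ)/def2-SVP raises the barrier, counted from the separated molecules, by 6.4 kcal/mol, both in electronic energy in the gas phase. Likewise, set against B3LYP-D3(BJ)/def2-SVP, M06-2X/def2-TZVP//B3LYP-D3(BJ)/def2-SVP raises the barrier, counted from the separated molecules, by 3.9 kcal/mol, both in electronic energy in the gas phase. In the same way, set against B3LYP-D3(BJ)/def2-SVP, ωB97X-D/6-311+G(d,p)//B3LYP-D3(BJ)/def2-SVP raises the barrier, counted from the separated molecules, by 4.5 kcal/mol, both in electronic energy in the gas phase.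

The step closes with a -30.4 kcal/mol reaction energy in electronic energy between the minima at the two ends of the path at ωB97M-V/def2-TZVP//B3LYP-D3(BJ)/def2-SVP in the gas phase. The path also shows a -28.7 kcal/mol reaction energy in electronic energy between the minima at the two ends of the path at B3LYP-D3(BJ)/def2-SVP in the gas phase. The calculation adds a -34.1 kcal/mol reaction energy in electronic energy between the separate, relaxed molecules of the two sides at ωB97M-V/def2-TZVP//B3LYP-D3(BJ)/def2-SVP in the gas phase. The blind forecast of -20.0 kcal/mol for the reaction energy in electronic energy between the separate, relaxed molecules of the two sides at ωB97M-V/def2-TZVP//B3LYP-D3(BJ)/def2-SVP in the gas phase was 14.1 kcal/mol too high.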